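`C[C:7]#[N+:1][CH-:2]/[C:5](C)=[C:10](/F)[CH3:3]`

What changes in this hydrogen shift when the fluoro group on C10 gives way to an oxazol-2-yl group?

Let us begin with that one change, the group on C10, and leave every other atom alone. The fluoro member is drawn as `C[C:7]#[N+:1][CH-:2]/[C:5](C)=[C:10](/F)[CH3:3]>>C/[CH:7]=[N:1]/[CH:2]=[C:5](/C)[C:10](F)=[CH2:3]`. The oxazol-2-yl member carries the ring at that spot: `C[C:7]#[N+:1][CH-:2]/[C:5](C)=[C:10](/c1ncco1)[CH3:3]>>C/[CH:7]=[N:1]/[CH:2]=[C:5](/C)[C:10](c1ncco1)=[CH2:3]`. Read the two drawings atom by atom. H3 starts on C3, the methyl carbon bonded to C10, and ends on C7, the carbon triple-bonded to N1 in the reactant. H3-C3 breaks and H3-C7 forms. Along the chain, C3-C10 rises to a double bond, C10-C5 drops to a single bond, C5-C2 rises to a double bond, and N1-C7 drops from a triple to a double bond. So the varied group does not sit on C3 or C7, the two atoms that trade H3. It stands next to C3, on an atom whose own double bond moves during the step.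

Three questions are open, then. How high is the barrier in each member? How do H3-C3 and H3-C7 stand at each transition state? Where does each step end?

Take the barrier to begin with. Energies are given in electronic energy at ωB97M-V/def2-TZVP//B3LYP-D3(BJ)/def2-SVP in the gas phase and a barrier is counted from the minimum at the reactant end of the path, unless something else is named. For this pair, from the oxazol-2-yl member to the fluoro member the barrier in electronic energy above the minimum at the reactant end of the path at ωB97M-V/def2-TZVP//B3LYP-D3(BJ)/def2-SVP in the gas phase goes up by 1.8 kcal/mol, from 12.2 kcal/mol to 14.0 kcal/mol.

Now to the transition states, one bond at a time. Bond orders are Wiberg bond orders in the IAO basis, at B3LYP-D3(BJ)/def2-SVP. C3 is the atom bonded to C10, and the bonds to look at are H3-C3 and then H3-C7. Start with the ring: H3-C7 at the transition state of the oxazol-2-yl member, 1.43 Å, is longer than H3-C3, 1.29 Å. For the fluoro group, H3-C3 at the transition state of the fluoro member, 1.32 Å, is shorter than H3-C7, 1.43 Å.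

How far has each bond come by that point? H3-C3 and H3-C7 are about equally far along at the transition state of the oxazol-2-yl member, and H3-C3 and H3-C7 are about equally far along at the transition state of the fluoro member. As for the place of the saddle point on the path, the transition state is central in both members. Setting the members side by side, the two members are about the same in the H3-C7 distance, the H3-C3 distance, the mean share of their change in bond order that the two forming and breaking bonds have made and the synchronicity, all at the transition state.

Now the end of each path, with the former H3 on C7 and the new double bonds drawn in place. The reaction energy in electronic energy between the minima at the two ends of the path at ωB97M-V/def2-TZVP//B3LYP-D3(BJ)/def2-SVP in the gas phase for the oxazol-2-yl member, -24.3 kcal/mol, is lower than that for the fluoro member, -23.2 kcal/mol.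

The barrier can also be read from the method that produced the geometries. The oxazol-2-yl member has a 9.9 kcal/mol barrier in electronic energy above the minimum at the reactant end of the path at B3LYP-D3(BJ)/def2-SVP in the gas phase for the oxazol-2-yl member. The fluoro member has a 10.8 kcal/mol barrier in electronic energy above the minimum at the reactant end of the path at B3LYP-D3(BJ)/def2-SVP in the gas phase for the fluoro member.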